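I begin with the drawing. The reaction of the (methoxycarbonyl)methyl member is `O=C1CC[N+:9](=[CH2:8])[N-:4]1.COC(=O)CC[C:7]#[CH:3]>>COC(=O)CC[C:7]1=[CH:3][N:4]2C(=O)CC[N:9]2[CH2:8]1`. On the ring molecule, N9 carries the methylene end C8 and a formal positive charge. N4 sits beside it with a formal negative charge. On the alkyne, C3 is the terminal carbon and bears a hydrogen. C7 is the inner carbon and bears a methylene. Two bonds must form: C8-C7 and N4-C3. Now the other alkyne, `Fc1ccccc1C[C:7]#[CH:3]`. Here the methylene on C7 carries a 2-fluorophenyl group. In the first alkyne that same methylene carries a (methoxycarbonyl)methyl group. That is the one change. It sits further off, beyond the carbon attached to C7. C8, N4 and C3 keep the same surroundings.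

The forecaster reasoned that both groups act on C7 through saturated carbons alone. It expected any inductive pull to be strongly damped. It thought the fluorinated ring should withdraw a little more strongly from its closer seat. The forecaster argued that this should shave a small amount off the barrier. It expected contact between that ring and the dipole to point the same way. The forecaster judged that the larger group near C8-C7 would nearly cancel these gains. The forecaster concluded that the two barriers would come out about the same, with the 2-fluorophenyl member very slightly lower.

Now the barriers. The level is ωB97M-V/def2-TZVP//B3LYP-D3(BJ)/def2-SVP in the gas phase, the energies are given in electronic energy and a barrier is counted from the complex of the two partners, unless something else is named. The blind forecast that the two barriers would come out about the same does not hold: the barrier in electronic energy above the complex of the two partners at ωB97M-V/def2-TZVP//B3LYP-D3(BJ)/def2-SVP in the gas phase for the 2-fluorophenyl member, 18.1 kcal/mol, is lower than that for the (methoxycarbonyl)methyl member, 19.3 kcal/mol. On the size of the gap, the blind forecast of 0.5 kcal/mol for the gap between the two barriers in electronic energy above the complex of the two partners at ωB97M-V/def2-TZVP//B3LYP-D3(BJ)/def2-SVP in the gas phase came out 0.7 kcal/mol too small. I fix the pair in one line: the barrier in electronic energy above the complex of the two partners at ωB97M-V/def2-TZVP//B3LYP-D3(BJ)/def2-SVP in the gas phase of the 2-fluorophenyl member lies 1.2 kcal/mol below that of the (methoxycarbonyl)methyl member.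

Next I go to the saddle points, one bond at a time. The varied group hangs on the carbon attached to C7. The bond to ask about now is C8-C7. In the optimised structures, C8-C7 at the transition state of the 2-fluorophenyl member, 2.19 Å, is shorter than that bond at the transition state of the (methoxycarbonyl)methyl member, 2.23 Å. Then I turn to the far end of the alkyne, at C3. There, N4-C3 at the transition state of the (methoxycarbonyl)methyl member, 2.19 Å, is shorter than that bond at the transition state of the 2-fluorophenyl member, 2.23 Å.

How far have the bonds come? The bond orders are of Wiberg's kind, in the IAO basis, at B3LYP-D3(BJ)/def2-SVP. The two members are about the same in the mean share of their change in bond order that the two forming bonds have made and the synchronicity, all at the transition state. On the place of the saddle point along the path, the transition state is early in both members.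

Where does each path end? The reaction energy in electronic energy between the minima at the two ends of the path at ωB97M-V/def2-TZVP//B3LYP-D3(BJ)/def2-SVP in the gas phase for the (methoxycarbonyl)methyl member, -49.9 kcal/mol, and that for the 2-fluorophenyl member, -50.7 kcal/mol, are about the same.

One more check remains, with the energies taken at the method of the geometries. For the ester chain I read a barrier of 16.9 kcal/mol in electronic energy above the complex of the two partners at B3LYP-D3(BJ)/def2-SVP in the gas phase for the (methoxycarbonyl)methyl member. Beside it stands a barrier of 15.0 kcal/mol in electronic energy above the complex of the two partners at B3LYP-D3(BJ)/def2-SVP in the gas phase for the 2-fluorophenyl member.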